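Bonds to make and break in `CC[C:1]#[N+:4][O-:8].C/[CH:7]=[CH:5]/Cl>>CC[C:1]1=[N:4][O:8][C@@H:7](C)[C@@H:5]1Cl`: C1-C5 and O8-C7 are new, and nothing is drawn as breaking outright. C1-N4 is drawn triple on the left and double on the right, and C5-C7 drops to a single bond. On the left N4 carries a plus charge and O8 a minus charge; the product is drawn with neither. C1 bears the ethyl group, C5 the chlorine and C7 the methyl group. C1, N4, O8, C7 and C5 end up in a five-membered ring.

The step drawn here, read from left to right, is a 1,3-dipolar cycloaddition of a nitrile oxide to an alkene.

At the saddle point the reacting atoms form a ring of five atoms. The saddle point and the minima on both sides were optimised at B3LYP-D3(BJ)/def2-SVP; every other level below is a single point on those structures. Open questions for me: how high does the saddle point stand above the two separated molecules, how much energy does the whole step release, and how far do those two numbers differ from level to level?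

Here the level is B3LYP-D3(BJ)/def2-SVP in the gas phase, energies are told in electronic energy and a barrier is measured from the separated molecules, save where something else is named. The calculation gives a barrier that comes to 9.7 kcal/mol in electronic energy above the separated molecules at B3LYP-D3(BJ)/def2-SVP in the gas phase. Beside it stands a -44.3 kcal/mol reaction energy in electronic energy between the separate, relaxed molecules of the two sides at B3LYP-D3(BJ)/def2-SVP in the gas phase.

Now the other levels, one name after another. Start with the level that keeps the basis set and carries no dispersion term. There the saddle point has a barrier that comes to 16.9 kcal/mol in electronic energy above the separated molecules at B3LYP/def2-SVP//B3LYP-D3(BJ)/def2-SVP in the gas phase. For the whole step this single point has a -37.4 kcal/mol reaction energy in electronic energy between the separate, relaxed molecules of the two sides at B3LYP/def2-SVP//B3LYP-D3(BJ)/def2-SVP in the gas phase. At B3LYP-D3(BJ)/def2-SVP, in electronic energy, the D3(BJ) dispersion term lowers the barrier, counted from the separated molecules, by 7.2 kcal/mol.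

Next comes a pair of levels that share a functional and differ in basis set. The first of the pair carries a barrier that comes to 15.0 kcal/mol in electronic energy above the separated molecules at ωB97X-D/6-311+G(d,p)//B3LYP-D3(BJ)/def2-SVP in the gas phase. With it goes a -47.1 kcal/mol reaction energy in electronic energy between the separate, relaxed molecules of the two sides at ωB97X-D/6-311+G(d,p)//B3LYP-D3(BJ)/def2-SVP in the gas phase. Going from B3LYP-D3(BJ)/def2-SVP to ωB97X-D/6-311+G(d,p)//B3LYP-D3(BJ)/def2-SVP, in electronic energy in the gas phase, raises the barrier, counted from the separated molecules, by 5.3 kcal/mol.

The second of the pair carries a barrier that comes to 17.1 kcal/mol in electronic energy above the separated molecules at ωB97X-D/def2-TZVP//B3LYP-D3(BJ)/def2-SVP in the gas phase. With it goes a -44.9 kcal/mol reaction energy in electronic energy between the separate, relaxed molecules of the two sides at ωB97X-D/def2-TZVP//B3LYP-D3(BJ)/def2-SVP in the gas phase. Going from B3LYP-D3(BJ)/def2-SVP to ωB97X-D/def2-TZVP//B3LYP-D3(BJ)/def2-SVP, in electronic energy in the gas phase, raises the barrier, counted from the separated molecules, by 7.4 kcal/mol.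

Last, another functional on that second basis set. This single point yields a barrier that comes to 14.4 kcal/mol in electronic energy above the separated molecules at ωB97M-V/def2-TZVP//B3LYP-D3(BJ)/def2-SVP in the gas phase. For the whole step it has a -49.8 kcal/mol reaction energy in electronic energy between the separate, relaxed molecules of the two sides at ωB97M-V/def2-TZVP//B3LYP-D3(BJ)/def2-SVP in the gas phase. Going from B3LYP-D3(BJ)/def2-SVP to ωB97M-V/def2-TZVP//B3LYP-D3(BJ)/def2-SVP, in electronic energy in the gas phase, raises the barrier, counted from the separated molecules, by 4.7 kcal/mol.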